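Start with what sits on and next to the reacting atoms in the drawing: `c1coc([C:9]2=[CH:7][CH2:1][CH2:6][CH:2]=[CH:4]2)c1.N#C/[CH:11]=[CH:8]/C#N>>c1coc(-[c:9]2[cH:4][cH:2][cH:6][cH:1][cH:7]2)c1.N#C[CH2:11][CH2:8]C#N`. As drawn, from left to right, this step is a transfer of two hydrogens from a dihydroarene to an alkene, drawn as one step.

The left-hand molecule, `[CH:2]1=[CH:4][C:9](c2ccco2)=[CH:7][CH2:1][CH2:6]1`, is a six-membered carbon ring, running C9, C7, C1, C6, C2, C4. It holds two conjugated double bonds, C9-C7 and C2-C4. C9 carries a furan ring, attached through the furan carbon next to the oxygen. C1 and C6 are the two saturated ring carbons, and they are neighbours. Each is a methylene carbon with two hydrogens, and the furan group sits on neither of them. C1 has C7 as its other ring neighbour, and C6 has C2. One hydrogen on each carbon is named here after that carbon: H1 on C1, H6 on C6. The unnamed hydrogen on each stays where it is.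

The partner, `N#C/[CH:11]=[CH:8]/C#N`, is a two-carbon alkene, C11 and C8, trans as drawn, with one cyano group and one hydrogen on each carbon.

H1 passes from C1 to C11, and H6 passes from C6 to C8: H1-C1 and C6-H6 break, H1-C11 and H6-C8 form. C11-C8 drops to a single bond. In the carbon ring, C1-C6, C1-C7, C6-C2 and C4-C9 gain double-bond character, while C9-C7 and C2-C4 stop being drawn as double bonds. New on the right are a benzene ring, `[cH:6]1[cH:2][cH:4][c:9](-c2ccco2)[cH:7][cH:1]1`, with the furan ring on C9, and a saturated chain, `N#C[CH2:11][CH2:8]C#N`, in which C11 and C8 each bear two hydrogens and a cyano group.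

Barriers from the separated molecules, in electronic energy, in the gas phase, on geometries optimised at B3LYP-D3(BJ)/def2-SVP. This step's barrier is 18.1 kcal/mol at B3LYP-D3(BJ)/def2-SVP and 21.2 kcal/mol at B3LYP-D3(BJ)/def2-TZVP: it moves by +3.1 kcal/mol. Over 32 steps of the class, computed alike, that change has a median of +4.1 kcal/mol; its middle eight tenths run from +3.4 kcal/mol to +4.9 kcal/mol: this step lies under the lower end of that span. Add the class's median to a barrier at B3LYP-D3(BJ)/def2-SVP: in eight of ten or more of these steps the sum lay within 0.8 kcal/mol of the barrier at B3LYP-D3(BJ)/def2-TZVP; on a next step of the class allow for as much. This step's own sum, 22.2 kcal/mol, misses its barrier at B3LYP-D3(BJ)/def2-TZVP by 1.0 kcal/mol: more than the allowance; with nothing added the two barriers lie 3.1 kcal/mol apart; this step is itself among the 32 steps counted. This step's barrier is better taken from ωB97M-V/def2-TZVP, which on the same geometries gives 29.7 kcal/mol.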